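Start from the drawing: `COC(OC)[C:10](=[O:7])[CH:4]=[C:5]=[O:8].C1C[C:1](=[O:6])C1>>COC(OC)[C:10]1=[CH:4][C:5](=[O:8])[O:6][C:1]2(CCC2)[O:7]1`. The step drawn here, read from left to right, is a [4+2] cycloaddition of an alpha-oxoketene with a carbonyl compound to a 1,3-dioxin-4-one.

The ketene partner is an open chain. C5 is the ketene carbon, doubly bonded to both O8 and C4. C4 bears one hydrogen beside its two carbon neighbours. C10 is a ketone carbon with O7 on it, and its remaining substituent is a dimethoxymethyl group: a carbon with two methoxy groups and one hydrogen. The atoms O7, C10, C4 and C5 thus form an unbroken chain, with O8 on its end. The other partner is cyclobutanone. Its carbonyl carbon C1 carries O6, bears no hydrogen and is flanked by two methylene groups of the four-membered ring.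

Two bonds form, both between the molecules: O7-C1 is a new bond, and C5-O6 is a new bond. Along the chain, O7-C10 drops to a single bond, C10-C4 rises to a double bond, and C4-C5 drops to a single bond. In cyclobutanone, C1-O6 drops to a single bond. No bond breaks outright as drawn, and no atom leaves.

What is new in the product is a six-membered ring made of C1, O6, C5, C4, C10 and O7. It shares C1 with the four-membered ring, so C1 is now a spiro carbon bearing two oxygens. C5 bears O8 as a carbonyl oxygen, and C10 keeps the dimethoxymethyl group.

The geometries come from B3LYP-D3(BJ)/def2-SVP; the barriers, electronic energies in the gas phase, count from the complex of the two partners. Counted from the separated molecules this step's barrier at B3LYP/def2-SVP is 6.2 kcal/mol: the two first bind to a complex 4.1 kcal/mol below them, and it is from that complex that the climb to the saddle point starts; so the barriers here count from it. The depth of the complex is no sharp number here: in a double-zeta basis close partners borrow each other's basis functions, and that lowers both the complex and the transition state by a few kcal/mol against the separated molecules. From B3LYP/def2-SVP to B3LYP-D3(BJ)/def2-SVP this step's barrier goes from 10.3 kcal/mol to 8.6 kcal/mol: by -1.7 kcal/mol. Its class, 248 steps computed alike, has a median of -0.7 kcal/mol for that change, with eight of ten from -1.7 kcal/mol to +1.4 kcal/mol: this step lies at the lower edge of that span. The barrier at B3LYP/def2-SVP with the class's median added came within 2.1 kcal/mol of the barrier at B3LYP-D3(BJ)/def2-SVP in eight of ten or more of these steps: allow for as much on a next step of the class. For this step too the sum came within the allowance: 9.6 kcal/mol, 1.0 kcal/mol from its barrier at B3LYP-D3(BJ)/def2-SVP; with nothing added the two barriers lie 1.7 kcal/mol apart; this step is one of the 248 steps counted.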